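`COCc1ccc([N:5]2[CH2:9][C:1]2(C#N)C#N)cc1`

What does it cost to part C1 from C9 while N5 stays bonded to both? The step as drawn is `COCc1ccc([N:5]2[CH2:9][C:1]2(C#N)C#N)cc1>>COCc1ccc([N+:5](=[CH2:9])[C-:1](C#N)C#N)cc1`. The step drawn here, read from left to right, is a ring opening of an aziridine to an azomethine ylide.

The left side holds a three-membered ring of one nitrogen and two carbons. C1 carries two cyano groups, C9 carries two hydrogens, and N5 carries a benzene ring with a methoxymethyl group at the opposite position. One bond is drawn as breaking: C1-C9. On the right, N5-C9 rises to a double bond, N5 bears a formal plus charge and C1 a formal minus charge.

What has to be known is plain enough. How long is the ring bond at the start, and how long at the transition state? The calculation has C1-C9 measuring 1.52 Å at the reactant end of the path, and then C1-C9 measuring 2.00 Å at the transition state.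

By bond order is meant the Wiberg bond order in the IAO basis, by charge the IAO charge, at B3LYP-D3(BJ)/def2-SVP. How much of the ring bond remains at that transition state? The structure shows C1-C9 with a bond order of 0.52 at the transition state, and C1-C9 stands at 57% of its change in bond order. What of the link between N5 and C9, drawn single on the left and double on the right? The same structure has N5-C9 with a bond order of 1.23.

Where does this place the structure between the two ends? The saddle point is central. Does anything stop along the way? The path runs in one stage.

The drawing of the right side also asks a question about charge: does any gather on C1 by the transition state? Side by side stand C1 with a charge of 0.05 e at the reactant end of the path and C1 with a charge of -0.04 e at the transition state. For the methylene end, the same two points give C9 with a charge of -0.12 e at the reactant end of the path and C9 with a charge of -0.10 e at the transition state.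

Now the price asked at the start. What follows is electronic energy at B3LYP-D3(BJ)/def2-TZVP on geometries from B3LYP-D3(BJ)/def2-SVP in the gas phase wherever nothing else is named, with each barrier counted from the reactant at its lowest located minimum. The climb to the transition state comes out as a 24.9 kcal/mol barrier in electronic energy above the reactant at its lowest located minimum at B3LYP-D3(BJ)/def2-TZVP//B3LYP-D3(BJ)/def2-SVP in the gas phase. And where does the step end? The two sides are separated by a reaction energy in electronic energy between the separate, relaxed molecules of the two sides at B3LYP-D3(BJ)/def2-TZVP//B3LYP-D3(BJ)/def2-SVP in the gas phase that comes to -2.8 kcal/mol. This step's barrier is better taken from ωB97M-V/def2-TZVP, which on the same geometries gives 32.3 kcal/mol. For steps of this kind ωB97M-V/def2-TZVP puts the reaction energy about 9 kcal/mol higher than B3LYP-D3(BJ)/def2-TZVP does, which would make it about +6 kcal/mol for this step. In electronic energy the step is therefore uphill, not downhill.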